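What could the forecaster see? The two drawn reactants, the two drawn products, the four bonds that change, and the question. It saw no geometry and no energy. I put myself in the same seat and read the drawing.

The reactants are `C[NH:3]O` and `C=[C:4](C)[C:7](=O)O`. N3 bears a methyl group, a hydroxyl group and H3. C4 is an alkene carbon with a methyl group, and it carries the carboxyl carbon C7. The products are `C[N:3](O)[C:7](=O)O` and `C=[CH:4]C`. I compare the two sides. N3-H3 breaks. C7-C4 breaks. H3-C4 forms. N3-C7 forms. Two break, two form. The reacting atoms N3, H3, C4 and C7 make a ring of four atoms at the transition state. That is all the drawing tells me.

Now the forecaster's reasoning. The forecaster pictured H3 bridging two centres whose orbitals would point poorly toward each other in so small a ring. It reasoned that such a ring would lack the relief a wider cyclic hydrogen shift should have. The forecaster argued that a carbon-carbon single bond would have to be severed, and it thought nothing in the acid would make that bond weak. It reasoned that attack of nitrogen on the carboxyl carbon should help. The forecaster judged the handing of H3 to an alkene carbon to be the costly part. The forecaster concluded that the geometry of the ring should dominate the barrier. For the hydrogen it expected a place between donor and acceptor, with both of its bonds stretched. The forecaster thought breaking and forming would be comparably advanced, so it expected a central transition state.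

I turn to the calculation.

The saddle point and the energies are the RGD1 data set's: electronic energies at B3LYP-D3/TZVP in the gas phase, each side as the set optimised it, each molecule on its own. The set assigned the saddle point to this reaction with a trained classifier and reports no path followed from it at a DFT level. Bond orders (Wiberg, IAO basis) and IAO charges are ours, at B3LYP-D3(BJ)/def2-SVP on the set's geometries.

I take the hydrogen as my opening question. Where does H3 sit between its two neighbours? On the carbon side the optimised saddle point has H3-C4 measuring 1.39 Å at the transition state. On this length, the forecast of 1.40 Å for H3-C4 is 0.01 Å longer than the calculated value and counts as a hit. Next the nitrogen side, where I find N3-H3 measuring 1.31 Å. The forecast of 1.30 Å for N3-H3 is 0.01 Å shorter than the calculated value and counts as a hit.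

The other two sides of the ring come next. The geometry shows N3-C7 measuring 1.58 Å and C7-C4 measuring 1.98 Å. Lengths alone do not tell me how much bonding is there. I ask the bond orders. For the two forming bonds, the bond order of N3-C7 at the transition state, 0.77, is larger than that of H3-C4, 0.37. For the two breaking bonds, the bond order of N3-H3 at the transition state, 0.42, and that of C7-C4, 0.43, are about the same.

How far has each bond come in its own change? The forming pair: H3-C4 stands at 40% of its change in bond order at the transition state, and N3-C7 stands at 64% of its change in bond order. N3-C7 is further along than H3-C4 at the transition state. The breaking pair: N3-H3 stands at 55% of its change in bond order at the transition state, and C7-C4 stands at 57% of its change in bond order. C7-C4 and N3-H3 are about equally far along at the transition state. I want one figure for the whole ring: on average the four forming and breaking bonds stand at 54% of their change in bond order at the transition state. Beside it stands a synchronicity of 0.91 at the transition state. As to where the saddle point lies between the two sides, the blind forecast that the transition state would be central holds: this is a central transition state.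

Only the energies remain. I take the balance of the two sides, then the way back, then the climb itself. The step has a reaction energy that comes to -2.1 kcal/mol. The back reaction faces a reverse barrier above the separate products that comes to 67.2 kcal/mol. In the forward direction the calculation gives a 65.0 kcal/mol barrier above the separate reactants. For that height, the blind forecast of 52.0 kcal/mol for the barrier lies 13.0 kcal/mol under the calculated value.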